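What could the forecaster see? It had the drawn structures of both ends of the step, the bonds that change, the level and the medium, and it had no number of the calculation. The step as drawn is `Cl[B:3](Cl)[CH2:2]/[CH:8]=[CH:9]/C1CCC1>>Cl[B:3](Cl)[C@@H:9](C1CCC1)[CH:8]=[CH2:2]`.

What do the structures show? On the left, B3 carries two chlorine atoms and is bonded to the methylene carbon C2. C2 is joined to C8, and C8 is double-bonded to C9, which bears the cyclobutyl group. On the right, B3 stands on C9 with both chlorine atoms still on it, and C2 is a methylene end. B3-C9 forms and B3-C2 breaks in the same step. C2-C8 rises to a double bond, and C8-C9 drops to a single bond. As drawn, from left to right, this step is a 1,3-borotropic shift of an allylboron compound.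

What route would boron take, and what barrier would it meet? The forecaster pictured a compact closed arrangement with B3 over the allyl unit and partly bonded to C2 and C9 at once. It reasoned that the empty orbital on boron would stay in touch with the pi system the whole way. The forecaster thought that this should make the shift intrinsically easy. The two chlorine atoms were expected to give some electron density to that orbital and to raise the barrier somewhat. From these thoughts it guessed a figure for the barrier.

How would the two partial bonds compare? The forecaster reasoned that the geometry of the shift should be near-symmetric. Both partial distances should be similar and stretched beyond a normal boron-carbon single bond. The breaking B3-C2 should be a little longer than the forming B3-C9. The forecaster concluded that the transition state should be central.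

What does the calculation locate between the two ends? The saddle point has a single imaginary frequency of 338i cm-1, and the path has a single stage. B3-C2 makes up 68% of the stretching of the two forming and breaking bonds in the imaginary mode.

How long are the partial bonds? For the bond that forms, the optimised structures have B3-C9 measuring 1.57 Å at the product end of the path and B3-C9 measuring 1.74 Å at the transition state. The forecast of 2.20 Å for B3-C9 was 0.46 Å too long. For the bond that breaks, the computed path has B3-C2 measuring 1.57 Å at the reactant end of the path and B3-C2 measuring 1.87 Å at the transition state. The forecast of 2.25 Å for B3-C2 was 0.38 Å too long.

How high is the climb? What follows is electronic energy at M06-2X/def2-TZVP on geometries from B3LYP-D3(BJ)/def2-SVP in the gas phase, with each barrier counted from the reactant at its lowest located minimum, wherever nothing else is named. Level after level on the same structures (the saddle point and the minima on both sides, from B3LYP-D3(BJ)/def2-SVP), the barrier in electronic energy above the reactant at its lowest located minimum in the gas phase reads 23.8 kcal/mol at B3LYP-D3(BJ)/def2-SVP, 17.8 kcal/mol at M06-2X/6-31G(d), 19.7 kcal/mol at PBE0-D3(BJ)/def2-TZVP, 20.7 kcal/mol at ωB97X-D/def2-SVP and 19.5 kcal/mol at M06-2X/def2-TZVP. The blind forecast of 17.0 kcal/mol for the barrier in electronic energy above the reactant at its lowest located minimum at M06-2X/def2-TZVP//B3LYP-D3(BJ)/def2-SVP in the gas phase was 2.5 kcal/mol too low.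

What of the charges? Bond orders are Wiberg bond orders in the IAO basis and charges are IAO charges, at B3LYP-D3(BJ)/def2-SVP. The boron atom carries 0.20 e on B3 at the reactant end of the path and 0.13 e on B3 at the transition state. The methylene end that boron leaves has -0.40 e on C2 at the reactant end of the path and -0.31 e on C2 at the transition state. The carbon that receives boron has -0.13 e on C9 at the reactant end of the path and -0.18 e on C9 at the transition state.

How far have the bonds come at the saddle point? The two bonds to boron show a B3-C9 bond order of 0.65 and a B3-C2 bond order of 0.55. Within the carbon chain, the calculation has a C2-C8 bond order of 1.33 and a C8-C9 bond order of 1.19. B3-C9 has made 66% of its change in bond order, and B3-C2 has made 46% of its change in bond order. The two forming and breaking bonds have made 56% of their change in bond order on average. The blind forecast that the transition state would be central holds: the transition state is central.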